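The bonds to be made and broken stand in the labelled reaction `COC(=O)[N-:8][N+:9](C)=[CH2:1].CS[C:4]#[C:3]C>>COC(=O)[N:8]1[N:9](C)[CH2:1][C:3](C)=[C:4]1SC`: C1-C3 and N8-C4 form, and no bond breaks outright. Two other bonds lose order and stay in place: C1-N9 drops to a single bond, and C3-C4 drops from a triple to a double bond. On the left stands a chain of three atoms, C1, N9 and N8. C1 is a methylene end, doubly bonded to N9. N9 bears a methyl group and the formal positive charge. N8 bears the formal negative charge and the methoxycarbonyl group. On the right stands an alkyne with two unlike ends: C3 bears a methyl group, and C4 bears a methylthio group. The labels pair the ends of the chain with the ends of the alkyne, C1 with C3 and N8 with C4. Each of these four atoms gains one new bond to the other molecule, while N9 gains none. The product is one five-membered ring, running N8, N9, C1, C3, C4 and back to N8. The nitrogen-nitrogen bond is a single bond on both sides of the drawn reaction. C1 is now a ring methylene between N9 and C3. The ring holds one double bond, C3-C4, with the methyl group still on C3 and the methylthio group still on C4. N9 keeps its methyl group, N8 keeps the methoxycarbonyl group, and in the product neither nitrogen bears a formal charge.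

Each number in a solvent rests on single points at the gas-phase geometries, in electronic energy at B3LYP-D3(BJ)/def2-SVP, and is set against the gas phase; the barrier is counted from the complex of the two partners; up to 0.5 kcal/mol counts as about the same. For this ring closure the calculation gives a barrier of 11.8 kcal/mol in the gas phase. In the conductor-like model acetonitrile raises the barrier by 1.6 kcal/mol and toluene raises it by 0.8 kcal/mol. In SMD acetonitrile raises the barrier by 1.6 kcal/mol and toluene raises it by 0.5 kcal/mol: the second counts as about the same as in the gas phase. Which of the two continuum models is used, the conductor-like one or SMD, moves the barrier by no more than 0.5 kcal/mol for either solvent. Charges are IAO charges. The labelled atoms are C1, N9 and N8 of the three-atom chain and C3 and C4 of the alkyne, and at them C1-C3 and N8-C4 form, C1-N9 drops to a single bond and C3-C4 drops from a triple to a double bond. Signs aside, the labelled atoms bear 0.15 e less charge at the transition state than at the reactant end of the path. Of every 100 steps computed alike whose labelled atoms bear over 0.10 e less charge, signs aside, at the transition state, acetonitrile in the conductor-like model lowers the barrier in 31, leaves it about the same in 36 and raises it in 33: this step is one of the 33 with the higher barrier; in SMD acetonitrile raises this step's barrier.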